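Which bonds have to be made and which broken when these two molecules combine, `Clc1ccc([CH:6]=[N+:3]=[N-:4])cc1.C[C:8]1=[CH:7]C1>>C[C@@:8]12C[C@@H:7]1[N:4]=[N:3][C@@H:6]2c1ccc(Cl)cc1`?

The step drawn here, read from left to right, is a 1,3-dipolar cycloaddition of a diazo compound to an alkene.

Two new bonds have to be made: C6-C8 and N4-C7. No bond is broken outright; C6-N3 drops to a single bond, and C8-C7 drops to a single bond. Now take the molecules one at a time, with the labels in view. The diazo compound `Clc1ccc([CH:6]=[N+:3]=[N-:4])cc1` is a chain of three atoms, C6, N3 and N4, drawn with a positive formal charge on N3 and a negative one on N4. C6 carries one hydrogen and a phenyl ring with chlorine at the para position. The alkene `C[C:8]1=[CH:7]C1` is a cyclopropene, a three-membered ring of C7, C8 and one methylene carbon. C8 bears a methyl group, and C7 bears one hydrogen. The product `C[C@@:8]12C[C@@H:7]1[N:4]=[N:3][C@@H:6]2c1ccc(Cl)cc1` carries no formal charges. Its five-membered ring runs through C6, N3, N4, C7 and C8, with a double bond between the two nitrogens, and it shares the C7-C8 bond with the three-membered ring. C8 now has bonds to four carbons. The product is drawn with its configuration fixed at C6, C7 and C8.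

A reaction energy is the difference between the separate, relaxed molecules of the two sides; the comparison is of electronic energies in the gas phase; the geometries come from B3LYP-D3(BJ)/def2-SVP and stay the same at both levels. For this step the calculation gives a reaction energy of -52.2 kcal/mol at B3LYP-D3(BJ)/def2-SVP and of -59.5 kcal/mol at ωB97M-V/def2-TZVP, a shift of -7.3 kcal/mol. In this class, with 719 steps counted, the shift has its median at -5.9 kcal/mol; -7.4 kcal/mol to -4.4 kcal/mol holds eight of ten; among those counted, this step lies inside that span. Given a further step of the class, the class's rule gives that step's reaction energy at ωB97M-V/def2-TZVP as the one at B3LYP-D3(BJ)/def2-SVP less 5.9 kcal/mol, with a margin of 1.5 kcal/mol, as far as that span reaches from the median; the margin tells how well the one level can stand in for the other in this class, not how accurate either is. Worked on this step, -52.2 kcal/mol less 5.9 kcal/mol makes -58.1 kcal/mol; at ωB97M-V/def2-TZVP the calculation gives -59.5 kcal/mol, a gap of 1.4 kcal/mol, inside the margin.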